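`CS[c:6]1o[cH:7][cH:1][cH:8]1.C[C:4](C(=O)C(F)(F)F)=[CH2:2]`

Which number is "the barrier" of this step, when several are quoted for one and the same saddle point?

Start with the ring of atoms in which the bonds change. The reacting atoms form a ring of six: C6, C8, C1 and C7 come from `CSc1ccco1`, and C2 and C4 come from `C=C(C)C(=O)C(F)(F)F`. Here is the step as drawn: `CS[c:6]1o[cH:7][cH:1][cH:8]1.C[C:4](C(=O)C(F)(F)F)=[CH2:2]>>CS[C@:6]12O[C@H:7]([CH:1]=[CH:8]1)[C@:4](C)(C(=O)C(F)(F)F)[CH2:2]2`. As drawn, from left to right, this step is a Diels-Alder reaction. Reading the drawing, two bonds form, C6-C2 and C7-C4. C8-C1 rises to a double bond, C6-C8 drops to a single bond, C1-C7 drops to a single bond and C2-C4 drops to a single bond. The methylthio group stands on C6, while a methyl group and the trifluoroacetyl group stand on C4. The transition state is endo, with the trifluoroacetyl group as reference, and s-cis.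

Three questions stand open. From where is the height of this saddle point counted? How far does it move when the geometries stay and the method changes? And what does the medium do to it?

Every answer needs a convention. Here, unless the sentence names something else, read every energy as electronic energy at ωB97M-V/def2-TZVP on geometries from B3LYP-D3(BJ)/def2-SVP in the gas phase and every barrier as measured from the separated molecules. The calculation gives a barrier of 17.4 kcal/mol above the separated molecules, in electronic energy at ωB97M-V/def2-TZVP//B3LYP-D3(BJ)/def2-SVP in the gas phase.

Two molecules can also be counted from the complex they form at the reactant end of the path. From that starting point, the climb comes out as a barrier of 20.5 kcal/mol above the complex of the two partners, in electronic energy at ωB97M-V/def2-TZVP//B3LYP-D3(BJ)/def2-SVP in the gas phase. How far apart do the two zeros lie? Counted from the complex of the two partners the barrier in electronic energy at B3LYP-D3(BJ)/def2-SVP in the gas phase is 6.9 kcal/mol higher than counted from the separated molecules. Keep basis-set superposition in mind: with a double-zeta basis, partners that sit close use each other's basis functions, so the complex and the saddle point both come out a few kcal/mol too low relative to the separated molecules.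

Now hold the structures fixed and change the method alone. Keeping the structures of the saddle point and of the minima on both sides as B3LYP-D3(BJ)/def2-SVP gave them, the barrier in electronic energy above the separated molecules in the gas phase is 11.5 kcal/mol at B3LYP-D3(BJ)/def2-SVP, 23.1 kcal/mol at B3LYP/6-31G(d), 14.5 kcal/mol at M06-2X/6-311+G(d,p), 16.3 kcal/mol at ωB97X-D/6-311+G(d,p) and 17.4 kcal/mol at ωB97M-V/def2-TZVP. Each method can also be set against the level that produced the geometries. In the first comparison, from B3LYP-D3(BJ)/def2-SVP to B3LYP/6-31G(d)//B3LYP-D3(BJ)/def2-SVP the barrier, counted from the separated molecules, rises by 11.6 kcal/mol; both barriers are in electronic energy in the gas phase. In the next, from B3LYP-D3(BJ)/def2-SVP to M06-2X/6-311+G(d,p)//B3LYP-D3(BJ)/def2-SVP the barrier, counted from the separated molecules, rises by 3.0 kcal/mol; both barriers are in electronic energy in the gas phase. In the third, from B3LYP-D3(BJ)/def2-SVP to ωB97X-D/6-311+G(d,p)//B3LYP-D3(BJ)/def2-SVP the barrier, counted from the separated molecules, rises by 4.8 kcal/mol; both barriers are in electronic energy in the gas phase.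

Last comes the medium, in four cases. At B3LYP-D3(BJ)/def2-SVP, in electronic energy, a conductor-like polarizable continuum model of acetonitrile in place of the gas phase moves the barrier, counted from the separated molecules, by 0.7 kcal/mol: the two values count as about the same. In the second case, at B3LYP-D3(BJ)/def2-SVP, in electronic energy, the SMD (solvation model based on density) continuum model of acetonitrile in place of the gas phase lowers the barrier, counted from the separated molecules, by 1.1 kcal/mol. In the third, at B3LYP-D3(BJ)/def2-SVP, in electronic energy, a conductor-like polarizable continuum model of toluene in place of the gas phase moves the barrier, counted from the separated molecules, by 0.4 kcal/mol: the two values count as about the same. In the fourth, at B3LYP-D3(BJ)/def2-SVP, in electronic energy, the SMD (solvation model based on density) continuum model of toluene in place of the gas phase moves the barrier, counted from the separated molecules, by 0.2 kcal/mol: the two values count as about the same.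

Where does the step lead? The path closes with a reaction energy of -9.0 kcal/mol between the minima at the two ends of the path, in electronic energy at ωB97M-V/def2-TZVP//B3LYP-D3(BJ)/def2-SVP in the gas phase. The same path also shows a reaction energy of -0.8 kcal/mol between the minima at the two ends of the path, in electronic energy at B3LYP-D3(BJ)/def2-SVP in the gas phase.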